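Question: how high is the barrier of the step `CO/[CH:2]=[CH:5]/[CH:8]=[CH:7]/C.N#C/[CH:1]=[CH:9]/Cl>>CO[C@H:2]1[CH:5]=[CH:8][C@@H:7](C)[C@H:9](Cl)[C@H:1]1C#N`, and what do the different ways of quoting it come to?

Start with the structures as drawn. The diene `C/[CH:7]=[CH:8]/[CH:5]=[CH:2]/OC` has a methoxy group on C2 and a methyl group on C7. The alkene `N#C/[CH:1]=[CH:9]/Cl` has a cyano group on C1 and a chlorine atom on C9. Two new bonds close a ring of six carbon atoms: C2-C1 forms and C7-C9 forms. Within the diene, C5-C2 drops to a single bond, C7-C8 drops to a single bond, and C8-C5 rises to a double bond. In the alkene, C9-C1 drops to a single bond. The sulphur-free product is `CO[C@H]1C=C[C@@H](C)[C@H](Cl)[C@H]1C#N`, and the shape of the transition state is endo.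

The forecaster reasoned that the methoxy group pushes electron density into the diene and that the cyano group pulls it out of the alkene. This pairing should bring the barrier below that of an unsubstituted pair. The forecaster thought that the substituted ends and the pyramidalising of four carbons would keep it from going very low. For the reaction energy, the forecaster argued that the trade of two pi bonds for two sigma bonds should release much energy. It reasoned that the lost conjugation of the methoxy and cyano groups would take something off that release.

A convention comes before any energy: what follows is electronic energy at ωB97M-V/def2-TZVP on geometries from B3LYP-D3(BJ)/def2-SVP in the gas phase wherever nothing else is named, with each barrier counted from the separated molecules. The saddle point then stands at a 17.7 kcal/mol barrier in electronic energy above the separated molecules at ωB97M-V/def2-TZVP//B3LYP-D3(BJ)/def2-SVP in the gas phase. On this height: the blind forecast of 18.0 kcal/mol for the barrier in electronic energy above the separated molecules at ωB97M-V/def2-TZVP//B3LYP-D3(BJ)/def2-SVP in the gas phase was 0.3 kcal/mol too high, which counts as a hit. The product side lies at a -42.4 kcal/mol reaction energy in electronic energy between the separate, relaxed molecules of the two sides at ωB97M-V/def2-TZVP//B3LYP-D3(BJ)/def2-SVP in the gas phase. The blind forecast of -38.0 kcal/mol for the reaction energy in electronic energy between the separate, relaxed molecules of the two sides at ωB97M-V/def2-TZVP//B3LYP-D3(BJ)/def2-SVP in the gas phase was 4.4 kcal/mol too high.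

Now the kind of energy. Zero-point energy is the vibrational energy that a molecule keeps even in its lowest vibrational state. With it included, the calculation finds a 19.5 kcal/mol barrier in electronic energy with zero-point energy above the separated molecules at ωB97M-V/def2-TZVP//B3LYP-D3(BJ)/def2-SVP in the gas phase. Next in line is an 18.7 kcal/mol barrier in enthalpy above the separated molecules at ωB97M-V/def2-TZVP//B3LYP-D3(BJ)/def2-SVP in the gas phase. The step to free energy yields a 33.2 kcal/mol barrier in free energy (harmonic, 1 atm) above the separated molecules at ωB97M-V/def2-TZVP//B3LYP-D3(BJ)/def2-SVP in the gas phase. As for the size of that step, going from electronic energy to free energy (harmonic, 1 atm) at B3LYP-D3(BJ)/def2-SVP in the gas phase raises the barrier, counted from the separated molecules, by 15.5 kcal/mol. With the other treatment of the low modes the same saddle point has a 33.7 kcal/mol barrier in free energy (low modes after Grimme, 1 atm) above the separated molecules at ωB97M-V/def2-TZVP//B3LYP-D3(BJ)/def2-SVP in the gas phase. A change of standard state leaves a 31.3 kcal/mol barrier in free energy (harmonic, 1 M) above the separated molecules at ωB97M-V/def2-TZVP//B3LYP-D3(BJ)/def2-SVP in the gas phase, and both changes at once leave a 31.8 kcal/mol barrier in free energy (low modes after Grimme, 1 M) above the separated molecules at ωB97M-V/def2-TZVP//B3LYP-D3(BJ)/def2-SVP in the gas phase.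

Finally the level of theory, on unchanged geometries: the barrier in electronic energy above the separated molecules in the gas phase, always with the saddle point and the minima on both sides as optimised at B3LYP-D3(BJ)/def2-SVP, comes to 10.8 kcal/mol at B3LYP-D3(BJ)/def2-SVP, 14.1 kcal/mol at M06-2X/6-311+G(d,p), 17.3 kcal/mol at M06-2X/def2-TZVP, 9.0 kcal/mol at PBE0-D3(BJ)/def2-SVP and 17.7 kcal/mol at ωB97M-V/def2-TZVP. Against the geometry's own level there are three shifts. Set against B3LYP-D3(BJ)/def2-SVP, PBE0-D3(BJ)/def2-SVP//B3LYP-D3(BJ)/def2-SVP lowers the barrier, counted from the separated molecules, by 1.8 kcal/mol, both in electronic energy in the gas phase. Set against B3LYP-D3(BJ)/def2-SVP, M06-2X/6-311+G(d,p)//B3LYP-D3(BJ)/def2-SVP raises the barrier, counted from the separated molecules, by 3.3 kcal/mol, both in electronic energy in the gas phase. Set against B3LYP-D3(BJ)/def2-SVP, M06-2X/def2-TZVP//B3LYP-D3(BJ)/def2-SVP raises the barrier, counted from the separated molecules, by 6.6 kcal/mol, both in electronic energy in the gas phase.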